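Exam question: In `[H]/N=C/[C:1](N)=[C:6](/[OH:7])[C:3](N)=O>>[H]/N=C/[C:1](N)([C:3](N)=O)/[C-:6]=[O+:7]/[H]`, which has come furthest at the transition state, the bond between the carboxamide carbon and the hydroxyl-bearing alkene carbon, or the new bond from that carboxamide carbon to the amino-bearing alkene carbon?

Answer. The reactant `[H]/N=C/[C:1](N)=[C:6](/[OH:7])[C:3](N)=O` is drawn as an alkene that holds an imine group and an amino group at one end, a hydroxyl group and a carboxamide group at the other. In the product `[H]/N=C/[C:1](N)([C:3](N)=O)/[C-:6]=[O+:7]/[H]` the carboxamide group sits on the amino-bearing carbon. C3-C1 forms and C6-C3 breaks.

In the order reactant end of the path, transition state, product end, the bonds that change have these Wiberg orders (IAO basis, at B3LYP-D3(BJ)/def2-SVP): C3-C1 0.01, 0.45, 0.82; C6-C3 1.05, 0.31, 0.03; C6-O7 0.99, 1.21, 1.42; C6-C1 1.51, 1.20, 1.02.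

C3 is the carbonyl carbon of the migrating carboxamide group, and of the bonds that form or break, C6-C3, which breaks, has come furthest at the transition state, 73% of its change in bond order, and C3-C1, which forms, least, 54%.

The synchronicity at the transition state is 0.85: it is counted only over the bonds that form or break (C3-C1 and C6-C3), not over those that only change their order, and 1 would mean that all of them have gone through the same share of their change in bond order.

The IAO charges on the labelled atoms, at B3LYP-D3(BJ)/def2-SVP, in e, again at the reactant end of the path, the transition state and the product end: O7 -0.51, -0.44, -0.36; C6 0.03, -0.12, -0.04; C3 0.40, 0.43, 0.43; C1 0.12, 0.09, 0.03.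

C6 is the carbon that bears the hydroxyl oxygen O7 and is drawn with a formal negative charge in the product; on the way to the transition state C6 has become more negative by 0.15 e: the largest such shift among the labelled atoms.

The Wiberg orders of an atom's own changing bonds, summed at the reactant end of the path, then at the transition state, then at the product end: C6 (C6-C3, C6-O7 and C6-C1): 3.55, 2.72, 2.47, with a value at the transition state that is neither its lowest nor its highest by as much as 0.10.

For the migration of the carboxamide group from one alkene carbon to its neighbour the calculation finds a barrier of 62.9 kcal/mol in electronic energy above the minimum at the reactant end of the path at ωB97M-V/def2-TZVP//B3LYP-D3(BJ)/def2-SVP in the gas phase.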